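When I read a series like this I start with the drawing, and here the group that changes sits right on a reacting carbon. Take the methoxycarbonyl member, labels included: `COC(=O)[C:3]1=[CH:4][CH:1]=[CH:9]C1.CCC[CH:8]=[O:6]>>CCC[C@@H:8]1[C@:3]2(C(=O)OC)C[C@@H:9]([CH:1]=[CH:4]2)[O:6]1`. The diene is a five-membered ring with the methoxycarbonyl group on C3. C3 is double-bonded to C4, C1 is double-bonded to C9, and a methylene closes the ring between C9 and C3. Its partner is the aldehyde `CCC[CH:8]=[O:6]`, where C8 carries a propyl group and a hydrogen and is double-bonded to O6.

The other three dienes are drawn the same way and differ only in what C3 carries: `COC1=CC=CC1` has a methoxy group there, `CC1=CC=CC1` a methyl group and `ClC1=CC=CC1` a chloro group. The aldehyde is the same in all four.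

Every member makes the same two new bonds. C3-C8 forms at the substituted end of the diene, joining the carbon with the varied group to the carbon with the propyl group. C9-O6 forms at the other end, joining a ring carbon that bears hydrogen to the aldehyde oxygen. Within the diene, C3-C4 drops to a single bond, C1-C9 drops to a single bond and C4-C1 rises to a double bond. In the aldehyde, C8-O6 drops to a single bond. The reacting atoms C3, C4, C1, C9, O6 and C8 form a ring of six atoms at the transition state. The product is a bridged ring system, here `CCC[C@H:8]1[O:6][C@@H:9]2[CH:1]=[CH:4][C@@:3]1(C(=O)OC)C2`. Between C3 and C9 it has three bridges: the methylene, the atoms C4 and C1 with their double bond, and the atoms C8 and O6.

What differs, then, sits directly on C3, one of the two diene carbons that take a new bond. C9, C8 and O6 carry the same things in every member. Sorted by the atom attached to C3, the members make three kinds: carbon for methoxycarbonyl and methyl, oxygen for methoxy, chlorine for chloro. Within the carbon pair, the methoxycarbonyl group has a carbonyl attached to C3 and two oxygens in all, and the methyl group has neither. In each product C3 is bonded to four atoms, none of them hydrogen.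

The ring size and the bonding atoms stay put from member to member, and that leaves plain questions. How high is the climb with each group on C3? Does the reaction energy go with it? What are the lengths of the new bonds at the saddle point? How far have those bonds come, and how evenly?

Start with the climb. The level is ωB97M-V/def2-TZVP//B3LYP-D3(BJ)/def2-SVP in the gas phase, the energies are given in electronic energy and a barrier is counted from the separated molecules, unless something else is named. The members are compared by their exo transition states, and the endo ones are left out. Set the methoxycarbonyl member beside the methoxy one, and the barrier in electronic energy above the separated molecules at ωB97M-V/def2-TZVP//B3LYP-D3(BJ)/def2-SVP in the gas phase for the methoxycarbonyl member, 22.3 kcal/mol, is lower than that for the methoxy member, 25.7 kcal/mol. Turning to the remaining pair, the barrier in electronic energy above the separated molecules at ωB97M-V/def2-TZVP//B3LYP-D3(BJ)/def2-SVP in the gas phase for the methyl member, 23.5 kcal/mol, and that for the chloro member, 23.1 kcal/mol, are about the same. Across the four, the calculation finds a range of 3.4 kcal/mol between the lowest and the highest value of the barrier in electronic energy above the separated molecules at ωB97M-V/def2-TZVP//B3LYP-D3(BJ)/def2-SVP in the gas phase in the series.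

Now the reaction energies. In rising order of the reaction energy in electronic energy between the separate, relaxed molecules of the two sides at ωB97M-V/def2-TZVP//B3LYP-D3(BJ)/def2-SVP in the gas phase: the chloro member, -11.6 kcal/mol; the methyl member, -10.4 kcal/mol; the methoxycarbonyl member, -8.0 kcal/mol, and the methoxy member, -7.5 kcal/mol, about the same.

Does the reaction energy go along with the barrier here?

Among the four members, in two of the three pairs that differ in both, the lower barrier in electronic energy above the separated molecules at ωB97M-V/def2-TZVP//B3LYP-D3(BJ)/def2-SVP in the gas phase goes with the lower reaction energy between the separate, relaxed molecules of the two sides, in the other one with the higher: the two do not go one way together; in one further pair the barrier differs though the reaction energy does not.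

Next come the bond lengths at the saddle point. Take C9-O6, the bond at the end of the diene away from the group. In rising order of the length of C9-O6 at the transition state: the methoxycarbonyl member, 1.93 Å; the methoxy member, 1.99 Å, and the chloro member, 2.00 Å, and the methyl member, 2.01 Å, about the same. On the substituted carbon, the calculation has C3-C8 measuring 2.04 Å at the transition state of the methoxycarbonyl member and C3-C8 measuring 2.04 Å at the transition state of the chloro member. For the remaining two, the optimised structures have C3-C8 measuring 2.03 Å at the transition state of the methyl member and C3-C8 measuring 2.00 Å at the transition state of the methoxy member.

Lengths give the positions of the atoms, and bond orders are the next thing to read. Here the bond orders are of Wiberg's kind, in the IAO basis, at B3LYP-D3(BJ)/def2-SVP. On that count, the two forming bonds have made 49% of their change in bond order on average at the transition state of the methoxycarbonyl member, and the two forming bonds have made 48% of their change in bond order on average at the transition state of the methoxy member. For the other two, the two forming bonds have made 46% of their change in bond order on average at the transition state of the methyl member, and the two forming bonds have made 46% of their change in bond order on average at the transition state of the chloro member. The transition state is central in all four members.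

How evenly do the two new bonds change? Here the structures give a synchronicity of 0.94 at the transition state of the methoxycarbonyl member and a synchronicity of 0.90 at the transition state of the methoxy member. The remaining pair comes to a synchronicity of 0.89 at the transition state of the chloro member and a synchronicity of 0.88 at the transition state of the methyl member.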